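`COC(=O)C[C:5]1=[CH:9][CH:3]=[CH:2][CH2:10][S:4](=O)(=O)[CH2:7]1`

Reading the drawing first: S4 carries two oxygens and sits between two methylene carbons, C7 and C10, in a seven-membered ring. C7 is bonded to C5, and C5 carries the side chain, one methylene joined to a methyl ester. C10 is bonded to C2, a ring carbon with one hydrogen; C9 and C3 each bear one hydrogen as well, and C5 bears none. The ring's two double bonds are C9-C5 and C2-C3, joined through the single bond C3-C9. The step as drawn: `COC(=O)C[C:5]1=[CH:9][CH:3]=[CH:2][CH2:10][S:4](=O)(=O)[CH2:7]1>>COC(=O)C[C:5](/[CH:9]=[CH:3]\[CH:2]=[CH2:10])=[CH2:7].O=[S:4]=O`. As drawn, from left to right, this step is a cheletropic loss of sulfur dioxide from a 2,7-dihydrothiepine 1,1-dioxide to a hexa-1,3,5-triene whose middle double bond is cis along the chain. Both bonds to sulfur go in this one step: C10-S4 breaks and C7-S4 breaks. C5-C7 rises to a double bond, C10-C2 rises to a double bond, and C3-C9 rises to a double bond. C9-C5 drops to a single bond and C2-C3 drops to a single bond. The organic product is an open chain with C7 and C10 as methylene ends, each bearing two hydrogens. S4 leaves with its two oxygens as sulfur dioxide. Both barriers count from the reactant at its lowest located minimum, at B3LYP-D3(BJ)/def2-SVP in the gas phase, with geometries and harmonic frequencies of that level; in this class one molecule passes through the saddle point. At absolute zero the vibrations still hold energy, the zero-point energy; its change up to the saddle point corrects the electronic barrier. This step has an electronic barrier of 20.3 kcal/mol; with zero-point energy it stands at 17.4 kcal/mol: a correction of -2.9 kcal/mol. In the 109 steps counted for this class the median correction is -2.7 kcal/mol, four in five from -3.0 kcal/mol to -2.5 kcal/mol; this step's correction lies inside that range. On a further step of the class take 2.7 kcal/mol off the electronic barrier and keep a margin of 0.3 kcal/mol: that held in at least four of five counted steps. Here: 20.3 kcal/mol less 2.7 kcal/mol leaves 17.6 kcal/mol, against 17.4 kcal/mol computed: 0.2 kcal/mol apart, inside the margin. B3LYP-D3(BJ)/def2-SVP puts this step's electronic barrier too low: on the same geometries ωB97M-V/def2-TZVP gives 37.0 kcal/mol.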